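`C[C:11]1=[C:2](C=O)[C@H:3]2[O:8][C:5](=O)[C@:6]1(Cl)[CH:10]=[CH:9]2`

The bonds in question are C6-C5 and C3-O8, in the reaction `C[C:11]1=[C:2](C=O)[C@H:3]2[O:8][C:5](=O)[C@:6]1(Cl)[CH:10]=[CH:9]2>>O=[C:5]=[O:8].C[c:11]1[c:6](Cl)[cH:10][cH:9][cH:3][c:2]1C=O`.

As drawn, from left to right, this step is a retro-Diels-Alder loss of carbon dioxide from the bicyclic adduct of a 2-pyrone and an alkyne.

What is the reactant? It is one molecule with two bridgehead atoms, C3 and C6. Three bridges of two atoms each join them: C2 and C11, linked by a double bond; C9 and C10, also linked by a double bond; and O8 and C5, a cyclic ester link. Three six-membered rings share the two bridgeheads.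

What sits at the reacting atoms? C6 carries a chlorine atom and C3 a hydrogen atom. C5 carries a carbonyl oxygen beside O8. C2 bears the formyl group and C11 the methyl group.

What stands on the product side? There are two molecules. One is carbon dioxide, built from C5, O8 and the carbonyl oxygen. The other is a benzaldehyde whose six ring carbons are C2, C3, C9, C10, C6 and C11.

Which bonds are gone, and which are new? C6-C5 and C3-O8 are gone, and O8-C5 rises to a double bond. No pair of atoms that stands apart in the reactant is joined in the products. C2-C11 and C10-C9, drawn double in the reactant, and C3-C2, C9-C3, C6-C10 and C6-C11, drawn single there, are all bonds of the benzene ring in the product.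

All energies are electronic energies in the gas phase; each reaction energy is taken between the separate, relaxed molecules of the two sides; both levels are run on one set of geometries, from B3LYP-D3(BJ)/def2-SVP.

This step's reaction energy is -53.7 kcal/mol at B3LYP/def2-SVP and -47.5 kcal/mol at B3LYP-D3(BJ)/def2-SVP: a shift of +6.2 kcal/mol.

Among the 367 steps counted for this class, the median shift is +5.7 kcal/mol and eight of ten fall between +5.4 kcal/mol and +6.4 kcal/mol; this step is among those counted and lies inside that span.

For a further step of this class, its reaction energy at B3LYP/def2-SVP plus 5.7 kcal/mol stands for the one at B3LYP-D3(BJ)/def2-SVP, give or take 0.7 kcal/mol (how far that span reaches from its median); such a margin covers the move from one level to the other and says nothing of the error left at the second.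

For this step the rule yields -53.7 kcal/mol plus 5.7 kcal/mol, that is -48.0 kcal/mol; the calculation at B3LYP-D3(BJ)/def2-SVP has -47.5 kcal/mol; the difference, 0.5 kcal/mol, is inside the margin.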